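`Brc1ccc([C:8]2=[CH:9][CH2:4]O[CH2:3]2)cc1`

H4-H3, H4-C4 and C3-H3 are the three bonds to be made and broken in `Brc1ccc([C:8]2=[CH:9][CH2:4]O[CH2:3]2)cc1>>Brc1ccc(-[c:8]2[cH:9][cH:4]o[cH:3]2)cc1.[H][H]`. The step drawn here, read from left to right, is a loss of dihydrogen from a five-membered ring (a 1,4-elimination across the ring).

The reactant is a dihydrofuran that carries a para-bromophenyl group on C8. Its five-membered ring runs from C8 through C9 and C4 to the ring oxygen, then on through C3 and back to C8. C9-C8 is the ring double bond as drawn: C8 bears the aryl group and C9 bears one hydrogen. C3 and C4 are the two methylene carbons of the ring, and each is bonded to the ring oxygen. The carbon neighbour of C3 is C8, the one with the aryl group; the carbon neighbour of C4 is C9. H3 is one of the two hydrogens on C3, and H4 is one of the two on C4. The second hydrogen on each of these carbons stays in place.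

The two bonds that break are H4-C4 and C3-H3, one on each side of the ring oxygen. The new bond H4-H3 joins these two hydrogens as a molecule of dihydrogen, the second product. Within the ring, C4-C9 rises to a double bond, C8-C3 rises to a double bond, and C9-C8 drops to a single bond. The two carbon-oxygen bonds of the ring and the bond from C8 to the aryl group stand outside the list of changes. The organic product is a furan with the para-bromophenyl group on C8, and C3, C4 and C9 each bear one hydrogen.

Both barriers count from the reactant at its lowest located minimum, at B3LYP-D3(BJ)/def2-SVP in the gas phase, with geometries and harmonic frequencies of that level; in this class one molecule passes through the saddle point. Added here is the change in zero-point energy, the energy that a molecule's vibrations keep even at absolute zero. This reaction's barrier: 51.4 kcal/mol in electronic energy, 46.9 kcal/mol with zero-point energy; the correction is -4.5 kcal/mol. 159 reactions of the class are counted: their median correction is -4.6 kcal/mol, and four of five run from -5.1 kcal/mol to -4.5 kcal/mol. What to try on a further reaction of the class: take off 4.6 kcal/mol, allow a margin of 0.5 kcal/mol; at least four cases in five stayed inside that. 51.4 kcal/mol less 4.6 kcal/mol leaves 46.8 kcal/mol; computed: 46.9 kcal/mol; the gap, 0.1 kcal/mol, lies inside the margin.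

How often such an estimate holds was counted on some computed cases of the class; for further cases it may hold less often.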